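I start with what is drawn. The diene partner is a furan, a ring of five atoms: `Br[c:3]1[cH:4][cH:7]o[cH:5]1` in the bromo member, `N#C[c:3]1[cH:4][cH:7]o[cH:5]1` in the cyano member. The other partner is nitroethene, `O=[N+]([O-])[CH:2]=[CH2:6]`, in both. C2 carries the nitro group. C6 is the methylene end.

Two bonds form. C7-C6 forms, and C5-C2 forms. C5 and C7 are the two ring carbons beside the oxygen. The varied group stands on C3. C3 itself takes no new bond, but it is joined directly to C5. On the far side of the ring from it is C7. For the bromo member the whole step reads `Br[c:3]1[cH:4][cH:7]o[cH:5]1.O=[N+]([O-])[CH:2]=[CH2:6]>>O=[N+]([O-])[C@H:2]1[C@H:5]2O[C@H:7]([CH:4]=[C:3]2Br)[CH2:6]1`. Both transition states are exo, and the reacting atoms form a ring of six atoms.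

What would one expect from the structures alone? The forecaster reasoned that the furan gives electron density to the nitroalkene. It thought that partial positive charge would spread over the furan, with C3 taking part of it. Bromine, the forecaster argued, pulls inductively but could give back through its lone pairs. The cyano group was thought to pull density out of the ring in both ways, so the furan should donate less well. The forecaster expected the bromo member to have the lower barrier.

I need an energy convention now: the level is ωB97M-V/def2-TZVP//B3LYP-D3(BJ)/def2-SVP in the gas phase and the energies are given in electronic energy, unless something else is named; a barrier is counted from the separated molecules. On the order of the two, the blind forecast that the bromo member would have the lower barrier holds: the barrier in electronic energy above the separated molecules at ωB97M-V/def2-TZVP//B3LYP-D3(BJ)/def2-SVP in the gas phase for the cyano member, 19.3 kcal/mol, is higher than that for the bromo member, 16.7 kcal/mol. For the size of the difference, the barrier in electronic energy above the separated molecules at ωB97M-V/def2-TZVP//B3LYP-D3(BJ)/def2-SVP in the gas phase of the bromo member lies 2.6 kcal/mol below that of the cyano member. The blind forecast of 2.5 kcal/mol for the gap by which the bromo member would lie below the other, both barriers taken in electronic energy above the separated molecules at ωB97M-V/def2-TZVP//B3LYP-D3(BJ)/def2-SVP in the gas phase, came out 0.1 kcal/mol too small, which counts as a hit.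

Now the transition states. The group stands next to C5. I ask about C5-C2 at once. In the optimised structures, C5-C2 at the transition state of the bromo member, 2.24 Å, is longer than that bond at the transition state of the cyano member, 2.19 Å. Then each member by itself. For bromo, C5-C2 at the transition state of the bromo member, 2.24 Å, is longer than C7-C6, 2.02 Å. For cyano, C7-C6 at the transition state of the cyano member, 2.04 Å, is shorter than C5-C2, 2.19 Å.

What do the two share? Here I need one definition: by bond order is meant the Wiberg bond order in the IAO basis, at B3LYP-D3(BJ)/def2-SVP. With that settled, the two members are about the same in the C7-C6 distance, the share of its change in bond order that C7-C6 has made and the share of its change in bond order that C5-C2 has made, all at the transition state. As to the place on the path, the transition state is central in both members.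

Where does the step end? On the product side, the reaction energy in electronic energy between the separate, relaxed molecules of the two sides at ωB97M-V/def2-TZVP//B3LYP-D3(BJ)/def2-SVP in the gas phase for the bromo member, -18.3 kcal/mol, is lower than that for the cyano member, -15.3 kcal/mol.

One check remains, the geometry's own level. There, the barrier in electronic energy above the separated molecules at B3LYP-D3(BJ)/def2-SVP in the gas phase for the cyano member, 15.8 kcal/mol, is higher than that for the bromo member, 13.1 kcal/mol.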